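`COC(=O)C[C:9]#[N+:4][S-:7].FC(F)(F)[C:2]#[CH:1]>>COC(=O)C[c:9]1[n:4][s:7][cH:1][c:2]1C(F)(F)F`

`COC(=O)C[C:9]#[N+:4][S-:7].c1csc([C:2]#[CH:1])c1>>COC(=O)C[c:9]1[n:4][s:7][cH:1][c:2]1-c1cccs1`

Read from left to right, both reactions drawn here are of one class: each is a 1,3-dipolar cycloaddition of a nitrile sulfide to an alkyne.

The single change between the trifluoromethyl member and the 2-thienyl member is the group on C2 of the alkyne. That group is a trifluoromethyl group in the trifluoromethyl member and a 2-thienyl group, a thiophene ring joined through the ring carbon beside its sulfur, in the 2-thienyl member. The nitrile sulfide is the same in both reactions: a chain of C9, N4 and S7, with a triple bond C9-N4, a formal positive charge on N4 and a formal negative charge on S7. C9 carries a methylene group, and that methylene group carries a methyl ester. Each alkyne is terminal: C2-C1 is the triple bond, and C1 bears a hydrogen. Two bonds form in each reaction, C9-C2 and S7-C1, and none breaks. C9-N4 and C2-C1 remain as bonds of the new ring. The changed group stands directly on C2, an atom that gains a bond. Each product is an isothiazole, a five-membered ring with its nitrogen and sulfur adjacent. The ring runs through C9, N4, S7, C1 and C2. In each product C2 carries the changed group, its neighbour C9 carries the side chain with the ester, and C1, bound to S7, keeps its hydrogen.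

At 1.0 kcal/mol or less a gap counts as too close to call; for either member a barrier is the height above the separated molecules; the kind of energy and the medium stay the same throughout: electronic energy, in the gas phase; the energies at both levels rest on the geometries optimised at B3LYP-D3(BJ)/def2-SVP.

For the trifluoromethyl member the barrier at M06-2X/def2-TZVP is 6.9 kcal/mol, for the 2-thienyl member it is 10.3 kcal/mol; between the two lies a gap of 3.4 kcal/mol, the trifluoromethyl member being the lower.

At ωB97M-V/def2-TZVP, the trifluoromethyl member has a barrier of 5.5 kcal/mol and the 2-thienyl member one of 8.3 kcal/mol; the trifluoromethyl member's is the lower by 2.8 kcal/mol.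

The trifluoromethyl member's barrier moves by -1.4 kcal/mol from M06-2X/def2-TZVP to ωB97M-V/def2-TZVP, the 2-thienyl member's by -2.0 kcal/mol; the gap between the two, counted as the 2-thienyl member's barrier less the trifluoromethyl member's, changes from +3.4 kcal/mol to +2.8 kcal/mol, by 0.6 kcal/mol.

Taking the counted pairs of the class together, 363 pairs of 281 reactions, a single barrier moves by a median of 1.9 kcal/mol, the gap of a pair by a median of 0.1 kcal/mol, signs left aside; eight of ten gaps keep within 0.4 kcal/mol; where the gap is called at M06-2X/def2-TZVP, in 131 pairs, the order holds at ωB97M-V/def2-TZVP in 108, turns in none and is too close to call in 23; the count holds this pair too.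

As for a further pair of this class, what the gap is at M06-2X/def2-TZVP serves as the estimate at ωB97M-V/def2-TZVP, and 0.4 kcal/mol is what eight of ten keep within; a barrier by itself moves by 1.9 kcal/mol in the median, at least twice as far as a gap (0.1 kcal/mol); these numbers leave aside how near either level comes to the truth.

For this pair the gap's move is 0.6 kcal/mol: beyond the 0.4 kcal/mol of eight in ten; the trifluoromethyl member has the lower barrier at M06-2X/def2-TZVP and at ωB97M-V/def2-TZVP alike: the order holds.

How often such an estimate holds was counted on some computed cases of the class; for further cases it may hold less often.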